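Two bonds have to be made in `N#C[C:5]#[N+:2][O-:9].CO/[CH:3]=[CH:6]/C=O>>CO[C@H:3]1[C:5](C#N)=[N:2][O:9][C@@H:6]1C=O`: C5-C3 and O9-C6. And which bonds have to be broken? None outright: every pair of atoms bonded at the start stays bonded at the end. What you follow instead is the order of the bonds in between. C5-N2 is drawn as a triple bond on the left and as a double bond on the right. C3-C6 drops to a single bond. N2-O9 is drawn as a single bond on both sides.

Now take the partners one at a time. You have `N#C[C:5]#[N+:2][O-:9]`, a nitrile oxide: a chain of C5, N2 and O9, with a cyano group on C5, a formal plus charge on N2 and a formal minus charge on O9. The other partner is `CO/[CH:3]=[CH:6]/C=O`: C3 carries the methoxy group, C6 carries the formyl group, and each keeps its one hydrogen. So you have three atoms from one partner and two from the other.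

Where does each end of the chain go? C5 joins C3, and O9 joins C6. The carbon bearing the methoxy group is thus bonded to the carbon bearing the cyano group, and the carbon bearing the formyl group is bonded to oxygen. Read the product round the ring: C3, C5, N2, O9, C6, and back to C3. That is a ring of five atoms as drawn, with C3 and C6 as its two stereocentres. Is anything lost on the way? No: every atom of both partners appears in the product, and the cyano, formyl and methoxy groups come through as drawn.

Both new bonds belong to the same step. At its saddle point the reacting atoms form a ring of five atoms, and the formyl group is turned s-cis to the reacting C3-C6 double bond. How high is that saddle point?

No structure was relaxed in a solvent: each number there rests on single points at the gas-phase geometries and is set against the gas phase; energies are electronic, at B3LYP-D3(BJ)/def2-SVP, the barrier counted from the complex of the two partners; 0.5 kcal/mol or less counts as about the same. The calculation gives this cycloaddition a barrier of 20.0 kcal/mol in the gas phase. In acetonitrile the conductor-like model lowers the barrier by 2.0 kcal/mol and SMD lowers it by 2.4 kcal/mol. In toluene the conductor-like model lowers the barrier by 1.1 kcal/mol and SMD lowers it by 0.5 kcal/mol: the second counts as about the same as in the gas phase. In the conductor-like model the barrier comes out 0.9 kcal/mol lower in acetonitrile than in toluene. Back to the atoms: C5 is the one carbon in the chain, and N2 links it to O9. The charges are IAO charges. The labelled atoms are C5, N2 and O9 of the nitrile oxide and C3 and C6 of the other partner, and the bonds that change at them are C5-C3, O9-C6, C5-N2, C3-C6 and N2-O9, the last in its computed bond order, though it is drawn as a single bond on both sides. The labelled atoms bear 0.30 e less charge, whatever its sign, at the transition state than at the reactant end of the path. In every 100 steps computed alike whose labelled atoms bear over 0.10 e less charge, signs aside, at the transition state, acetonitrile in the conductor-like model lowers the barrier in 31, raises it in 33 and leaves it about the same in 36: this step belongs to the 31 with the lower barrier; in SMD acetonitrile lowers this step's barrier.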